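The question is which bonds are made and which are lost in the step `C[c:9]1[n:1][cH:6][cH:3][n:7][n:10]1.CC(=O)N[C:8](C)=[CH2:4]>>CC(=O)N[C@@:8]1(C)[C@@H:3]2[CH:6]=[N:1][C@@:9](C)([N:10]=[N:7]2)[CH2:4]1`, and what each molecule on the two sides is. The step drawn here, read from left to right, is a Diels-Alder reaction of an azine with an alkene.

C9-C4 and C3-C8 are the two bonds to be made, and both are new on the product side. C4-C8, the double bond of the alkene, drops to a single bond. No pair of atoms bonded on the left comes apart on the right.

The azine on the left is a six-membered ring with three nitrogen atoms and one methyl group. Its partner is an alkene with an acetamide group on one end. C9 carries the methyl group of the azine and stands between N1 and N10. C3 carries one hydrogen and stands between C6 and N7. C4 is the methylene end of the alkene, and C8 carries a methyl group and the acetamide nitrogen.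

The right side is one bicyclic molecule, in which C9 and C3 are joined by three bridges of two atoms each: N10 and N7, N1 and C6, C4 and C8. N10-N7 and N1-C6 each rise to a double bond. C9-N10, N7-C3, C9-N1 and C6-C3 each drop to a single bond.

Each reaction energy is taken between the separate, relaxed molecules of the two sides; only the level of the energy changes: the geometries are those of B3LYP-D3(BJ)/def2-SVP; the energies are electronic, in the gas phase. At M06-2X/def2-TZVP this step's reaction energy is -12.5 kcal/mol; at ωB97M-V/def2-TZVP it is -16.7 kcal/mol; the shift is -4.2 kcal/mol. For this class (586 counted steps), the median shift is -3.1 kcal/mol and eight of ten fall between -3.7 kcal/mol and -2.6 kcal/mol; among those counted, this step lies under that span. As to a further step of the class, the estimate of the reaction energy at ωB97M-V/def2-TZVP is the value at M06-2X/def2-TZVP less 3.1 kcal/mol; the margin is 0.6 kcal/mol, as far as that span reaches from the median; the margin tells how well the one level can stand in for the other in this class, not how accurate either is. On this step: -12.5 kcal/mol less 3.1 kcal/mol gives -15.6 kcal/mol, against -16.7 kcal/mol at ωB97M-V/def2-TZVP, 1.1 kcal/mol away, outside the margin.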